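`O=[C:7]1[CH2:3]/[C:1](=C/c2ccncc2)[O:4]1`

The bonds to settle are C3-C7 and O4-C1, both in the ring of the left-hand molecule of `O=[C:7]1[CH2:3]/[C:1](=C/c2ccncc2)[O:4]1>>O=[C:7]=[O:4].C(c1ccncc1)=[C:1]=[CH2:3]`. The step drawn here, read from left to right, is a loss of carbon dioxide from a 4-alkylidene beta-lactone to an allene. On the left stands one molecule with a four-membered ring of three carbons and one oxygen. Going round it, C7 is the carbonyl carbon, with its own doubly bonded oxygen outside the ring; C7 is joined to the ring oxygen O4 and to C3, a methylene carbon carrying two hydrogens; C3 is joined to C1, and C1 closes the ring to O4. Outside the ring, C1 has a double bond to a carbon that carries one hydrogen and a pyridine ring, attached through the position opposite its nitrogen. On the right stand two molecules. One holds C7, doubly bonded to O4 and to the carbonyl oxygen. The other is a chain of three carbons joined by two double bonds: the methylene end C3, the middle carbon C1, and the carbon that bears the pyridine ring and its hydrogen. C3-C7 breaks, and O4-C1 breaks. C3-C1 rises to a double bond, and C7-O4 rises to a double bond. Electronic energies in the gas phase are used throughout; both levels are run on one set of geometries, from B3LYP-D3(BJ)/def2-SVP; each reaction energy is taken between the separate, relaxed molecules of the two sides. From M06-2X/def2-TZVP to ωB97M-V/def2-TZVP this step's reaction energy goes from -0.8 kcal/mol to 0.7 kcal/mol; the shift is +1.5 kcal/mol; so the reaction energy changes sign with the level. In this class, with 60 steps counted, the median shift is +1.5 kcal/mol and eight of ten fall between +1.3 kcal/mol and +2.1 kcal/mol; among those counted, this step lies inside that span. For a further step in this class, the estimate of the reaction energy at ωB97M-V/def2-TZVP is the value at M06-2X/def2-TZVP plus 1.5 kcal/mol, allowing 0.6 kcal/mol, that span's farthest reach from its median; such a margin covers the move from one level to the other and says nothing of the error left at the second. Worked on this step, -0.8 kcal/mol plus 1.5 kcal/mol makes 0.7 kcal/mol: the value at ωB97M-V/def2-TZVP, to the tenth.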